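Groups on and next to the reacting atoms, read straight off `COC(=O)[C:8]1=[C:1](C(F)(F)F)[CH2:7][S:3](=O)(=O)[CH2:5]1>>COC(=O)[C:8]([C:1](C(F)(F)F)=[CH2:7])=[CH2:5].O=[S:3]=O`: S3 carries two oxygens, each drawn with a double bond, and sits between two methylene carbons, C5 and C7. C5 is joined to C8, which bears the methyl ester group. C7 is joined to C1, which bears the trifluoromethyl group. C1 and C8 are the two carbons of the double bond in the ring. Note for later: the two methylene carbons are different, one next to the ester-bearing carbon and the other next to the trifluoromethyl-bearing carbon, so the two bonds to sulfur are different bonds as well.

The starting molecule is a single neutral ring of five atoms, four carbons and one sulfur. One molecule goes in, two come out.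

What happens: C7-S3 breaks and C5-S3 breaks in the same step, and the sulfur leaves with its two oxygens as sulfur dioxide. The ring is gone. C7-C1 rises to a double bond and C8-C5 rises to a double bond, and C1-C8 drops to a single bond. New in the open-chain product are these two carbon-carbon double bonds, and C5 and C7 are now methylene ends with no bond to sulfur.

As drawn, this reaction is a cheletropic loss of sulfur dioxide from a 3-sulfolene to a diene; a card (the numbers of one class's reactions, counted together) of that class is counted over 32 such reactions that we have computed ourselves; without exception they start from a 3,4-disubstituted 3-sulfolene with a methoxy, methoxycarbonyl, phenyl or trifluoromethyl group on a double-bond carbon of the ring; their size: 14 to 20 non-hydrogen atoms in all. Among the card's reactions the group on the other double-bond carbon changes. The setting: electronic energy, ωB97M-V/def2-TZVP//B3LYP-D3(BJ)/def2-SVP, the gas phase; a barrier is measured from the minimum at the reactant end of the path. From 33.2 kcal/mol to 35.6 kcal/mol run the middle eight tenths of the card's barriers; the median of all is 33.7 kcal/mol. As an estimate for a member left out, the median of the others has a mean absolute error of 1.3 kcal/mol; for 81% of the members it lies within two kcal/mol. This reaction's own estimate, made without it, is 33.7 kcal/mol. The barrier that the calculation finds for this reaction is 33.2 kcal/mol. That lies at the lower edge of the span of the card's middle eight tenths, within 0.1 kcal/mol of that end. At 0.5 kcal/mol too high, the estimate's miss is smaller than the card's mean error of 1.3 kcal/mol. The card tells the two breaking bonds by their length: in each of its reactions the shorter one and the longer one; at the saddle point, the card has the shorter breaking bond (C5-S3 here) between 2.09 Å and 2.30 Å in eight of ten reactions and estimates 2.22 Å; calculated: 2.27 Å; the card has the longer breaking bond (C7-S3 here) between 2.35 Å and 2.45 Å in eight of ten reactions and estimates 2.41 Å; calculated: 2.40 Å.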